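I have two bonds to make in `Fc1ccccc1[C:7]#[N+:1][O-:5].C1CC1[C:3]#[CH:2]>>Fc1ccccc1-[c:7]1[n:1][o:5][cH:2][c:3]1C1CC1`: C7-C3 and O5-C2. No bond breaks as drawn. That is my list, and I stick to it. Now I read the two partners. The left one is a chain of three atoms, C7, N1 and O5. C7-N1 is drawn triple. N1 carries the positive formal charge and O5 the negative one. The fluorinated benzene ring stands on C7, with the fluorine on the carbon next to the point of attachment. The right partner is a terminal alkyne. C3-C2 is drawn triple. C2 carries the hydrogen and C3 carries the cyclopropyl ring. Next I match the ends. C7 is joined to C3 on the right, and O5 to C2, so a ring closes through C7, N1, O5, C2 and C3: five atoms. That ring is drawn with no formal charges left. The benzene ring and the cyclopropyl ring stay where they are, on C7 and C3.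

As drawn, from left to right, this step is a 1,3-dipolar cycloaddition of a nitrile oxide to an alkyne.

My two bonds to make remain C7-C3 and O5-C2. Now I need numbers, and I fix their meaning once. The setting, unless another is named: electronic energy, B3LYP-D3(BJ)/def2-SVP, the gas phase, with a barrier measured from the complex of the two partners. The bond orders are of Wiberg's kind, in the IAO basis.

One thing about the path as a whole. The path has a single stage. I turn to the summit. Where does the transition state lie? The transition state is reached at 26% of the stretch of the path in which the bonds change. And how far have the two forming bonds come there? The two forming bonds have made 21% of their change in bond order at the transition state, on average: by that measure (under 40% early, over 60% late) it is early; where it lies on the way, in per cent of the stretch, is another measure. How high is the climb to it? The climb comes out in the calculation as a barrier of 17.8 kcal/mol at B3LYP-D3(BJ)/def2-SVP in the gas phase, in electronic energy, above the complex of the two partners. Beside it stands a barrier of 20.0 kcal/mol at ωB97M-V/def2-TZVP//B3LYP-D3(BJ)/def2-SVP in the gas phase, in electronic energy, above the complex of the two partners.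

The path goes on. I look at C7-C3 and O5-C2 at the next point. At 48% of the stretch of the path in which the bonds change, the electronic energy at B3LYP-D3(BJ)/def2-SVP in the gas phase is 8.2 kcal/mol above the complex of the two partners, with C7-C3 at 1.94 Å (bond order 0.62), O5-C2 at 2.05 Å (0.51). Once more I check C7-C3 and O5-C2. At 98% of that stretch the energy is -57.4 kcal/mol, with C7-C3 at 1.49 Å (bond order 1.14), O5-C2 at 1.46 Å (1.06). The point at 98% of that stretch is not the path's end: its energy stands 14.4 kcal/mol above the minimum at the product end of the path. The calculation gives a reaction energy of -71.8 kcal/mol at B3LYP-D3(BJ)/def2-SVP in the gas phase, in electronic energy, between the minima at the two ends of the path.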